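In `N#C[C:8](=[CH2:4])[CH-:5][N+:9]#[C:7]c1ccco1>>N#C[C:8]1=[CH:5][N:9]=[C:7](c2ccco2)[CH2:4]1`, the reacting atoms carry two substituents: a cyano group on C8 and a furan ring on C7. The step drawn here, read from left to right, is a 1,5-electrocyclisation of a C-vinyl nitrile ylide. The reactant `[CH2:4]=[C:8](C#N)[CH-:5][N+:9]#[C:7]c1ccco1` is an open chain with formal charges on two neighbouring atoms: C5, which bears one hydrogen, is the negative carbon, and N9, the positive nitrogen, is triply bonded to C7. C5 is also bonded to C8, which holds a terminal methylene group, C4, through a double bond. The two ends of this chain are C4 and C7. C7-C4 forms and closes a five-membered ring of C4, C8, C5, N9 and C7. C8-C4 drops to a single bond, C5-C8 rises to a double bond, and C7-N9 becomes a double bond. The product `N#C[C:8]1=[CH:5][N:9]=[C:7](c2ccco2)[CH2:4]1` is neutral, with C4 as a ring methylene group bonded to C7 and C8. Both barriers are electronic energies in the gas phase, counted from the reactant at its lowest located minimum, on geometries from B3LYP-D3(BJ)/def2-SVP. Between B3LYP/def2-SVP and B3LYP-D3(BJ)/def2-SVP this step's barrier moves by -1.6 kcal/mol: from 12.9 kcal/mol to 11.3 kcal/mol. Computed alike, 145 steps of its class show a median move of -1.1 kcal/mol; eight of ten are found in the span from -2.5 kcal/mol to -0.3 kcal/mol: this step lies inside that span. The class moves by -1.1 kcal/mol in the median, by less than its allowance; on a single step the median may help or not; on a next step computed alike the B3LYP/def2-SVP barrier and the class's median together estimate the barrier that B3LYP-D3(BJ)/def2-SVP would give, allowance 1.4 kcal/mol: eight of ten or more of the steps counted came within the allowance. With no median added, this step's two barriers, 12.9 kcal/mol and 11.3 kcal/mol, are 1.6 kcal/mol apart; after the median is added the sum, 11.8 kcal/mol, stands 0.5 kcal/mol away, within the allowance. This step does not belong to the 145 steps counted.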